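What can be read off the drawings before any number is asked for? In `N#CC[N:7]=[N+:2]=[N-:9].CC[C:4]#[C:6]C(=O)OC>>CC[c:4]1[n:7](CC#N)[n:2][n:9][c:6]1C(=O)OC` a chain of three nitrogens meets a carbon-carbon triple bond. N7 carries a cyanomethyl group, N2 is the middle nitrogen and N9 is the free end. On the alkyne, C4 bears an ethyl group and C6 bears a methyl ester. To fix the names, partner A is `N#CC[N:7]=[N+:2]=[N-:9]`, which bears N2, N7 and N9, and partner B is `CC[C:4]#[C:6]C(=O)OC`, which bears C4 and C6. Two bonds form, N7-C4 and N9-C6, and the product holds a ring of five atoms.

Which of the two new bonds would one bet on from the structures alone? The forecaster mistook N9 for the nucleophilic end of the three-nitrogen unit, which in an azide is the substituted nitrogen, here N7, and reasoned that N9 heads for the carbon next to the ester. It expected the bond from N7 to the ethyl-bearing carbon to be held back by the ethyl group. The forecaster reasoned that the ester should make the alkyne a good partner, while the cyano group was thought to widen the orbital gap. It also expected the internal alkyne and this orientation to put the barrier somewhat above the minimum for additions of this kind.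

How long are the forming bonds at the saddle point? In the optimised structure, N9-C6 at the transition state, 2.23 Å, is longer than N7-C4, 2.16 Å. For the bond at the substituted nitrogen, the blind forecast of 2.32 Å for N7-C4 at the transition state was 0.16 Å too long. The forecast of 2.20 Å for N9-C6 was 0.03 Å too short, which counts as a hit.

A length alone does not tell how far a bond has come, and a measure is needed: the bond orders are of Wiberg's kind, in the IAO basis and the charges are IAO charges, at B3LYP-D3(BJ)/def2-SVP. By that measure, the bond order of N7-C4 at the transition state, 0.28, and that of N9-C6, 0.27, are about the same. On the question of sequence, the blind forecast that N9-C6 would be further along than N7-C4 at the transition state does not hold: N7-C4 and N9-C6 are about equally far along at the transition state. Tracing the whole path, along the path N9-C6 and N7-C4 change together.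

What does it cost, in electronic energy, to bend each molecule into shape? A convention comes before any energy: energies are given in electronic energy at ωB97M-V/def2-TZVP//B3LYP-D3(BJ)/def2-SVP in the gas phase, unless something else is named, and a barrier is counted from the separated molecules. The analysis of the two fragments finds that the electronic distortion energy of partner B at B3LYP-D3(BJ)/def2-SVP in the gas phase, 8.5 kcal/mol, is smaller than that of partner A, 17.4 kcal/mol. Against this cost stands an electronic interaction energy of -13.6 kcal/mol between the two distorted partners at the transition state at B3LYP-D3(BJ)/def2-SVP in the gas phase.

How high, then, is the climb? The calculation gives a barrier in electronic energy above the separated molecules at ωB97M-V/def2-TZVP//B3LYP-D3(BJ)/def2-SVP in the gas phase that comes to 17.5 kcal/mol. As to that height, the blind forecast of 21.0 kcal/mol for the barrier in electronic energy above the separated molecules at ωB97M-V/def2-TZVP//B3LYP-D3(BJ)/def2-SVP in the gas phase was 3.5 kcal/mol too high.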